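Which bonds have to be made, and which have to be reduced to a single bond, between the labelled atoms of the step `C/[N+:1]([CH2-:7])=[CH:5]/C#N.FC(F)(F)C(F)(F)[CH:4]=[CH2:3]>>C[N:1]1[CH2:7][CH2:3][C@@H:4](C(F)(F)C(F)(F)F)[C@H:5]1C#N`, and what stands at each reacting atom?

As drawn, from left to right, this step is a 1,3-dipolar cycloaddition of an azomethine ylide to an alkene.

C5-C4 and C7-C3 are the two bonds to be made, and neither exists in the starting molecules. No bond of the drawn structures breaks outright. C4-C3 drops to a single bond, and so does N1-C5.

The ylide `C/[N+:1]([CH2-:7])=[CH:5]/C#N` is a chain of three heavy atoms, C7, N1 and C5. C7 is a methylene end with two hydrogens and the formal negative charge. N1 carries the formal positive charge and a methyl group, has a single bond to C7, and is doubly bonded to C5. C5 bears one hydrogen and the cyano group.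

The alkene `FC(F)(F)C(F)(F)[CH:4]=[CH2:3]` has its double bond between C4 and C3. C3 is a terminal methylene carbon with two hydrogens. C4 bears one hydrogen and the pentafluoroethyl group, whose carbon chain ends in a trifluoromethyl group.

The labels pair the ends of the two molecules. C7 is joined to C3, so the two methylene ends become linked. C5 is joined to C4, so the carbon with the cyano group becomes linked to the carbon with the pentafluoroethyl group. The transition state of this step has the exo shape.

The product `C[N:1]1[CH2:7][CH2:3][C@@H:4](C(F)(F)C(F)(F)F)[C@H:5]1C#N` holds a saturated five-membered ring of N1, C7, C3, C4 and C5. N1 is now a neutral tertiary amine nitrogen with its methyl group, and C5 and C4 are neighbouring stereocentres of the ring, each with its hydrogen and its group.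

Counted from the complex of the two partners: electronic energies, gas phase, geometries from B3LYP-D3(BJ)/def2-SVP throughout. From the separated molecules this step's barrier at M06-2X/def2-TZVP reads 1.6 kcal/mol; they first bind to a complex 5.4 kcal/mol below them, and from that complex the barriers here are counted. This step's barrier is 7.0 kcal/mol at M06-2X/def2-TZVP and 7.2 kcal/mol at ωB97M-V/def2-TZVP: it moves by +0.2 kcal/mol. Among the 308 steps of its class computed alike the median move is -0.3 kcal/mol; between -0.6 kcal/mol and +0.2 kcal/mol lie eight of ten: this step lies at the upper edge of that span. A small median move, -0.3 kcal/mol: what counts on a next step of this class computed alike is the allowance, 0.5 kcal/mol around the barrier at M06-2X/def2-TZVP with the median added: it held in eight of ten or more of these steps. For this step the sum is 6.7 kcal/mol and the barrier at ωB97M-V/def2-TZVP 7.2 kcal/mol: 0.5 kcal/mol apart, within the allowance; taken as it is, the barrier at M06-2X/def2-TZVP misses that at ωB97M-V/def2-TZVP by 0.2 kcal/mol; this step is itself among the 308 steps counted.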